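Which bonds have to be made and broken in `C/[N:2]=[C:7](C1CC1)/[CH:4]=[C:3](/C)[O:6][C:8](C)=O>>C[N:2](/[C:7](C1CC1)=[CH:4]\[C:3](C)=[O:6])[C:8](C)=O`?

N2-C8 has to be made and O6-C8 has to be broken. As drawn, from left to right, this step is a 1,5-shift of an acyl group from oxygen to nitrogen. Start on the left of the arrow. The reactant is one molecule that holds an imine and an enol ester in a single chain: N2 is double-bonded to C7, C4 is double-bonded to C3, and O6 joins C3 to the acetyl group through C8. A path of five atoms, from O6 through C3, C4 and C7 to N2, connects the oxygen that holds the acetyl group to the nitrogen that receives it. C8 is the carbonyl carbon of that acetyl group, and it bears a methyl group and its own doubly bonded oxygen. At the other reacting positions, N2 carries a methyl group, C7 a cyclopropyl ring, C3 a methyl group and C4 one hydrogen.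

On the right of the arrow stands again one molecule, made of the same atoms. N2 now bears C8 beside its methyl group and is an amide nitrogen, and O6 is the oxygen of a ketone at C3. The chain between them is redrawn as well: N2-C7 drops to a single bond, C7-C4 rises to a double bond, C4-C3 drops to a single bond, and C3-O6 rises to a double bond.

Geometries, harmonic frequencies and energies are all computed at B3LYP-D3(BJ)/def2-SVP in the gas phase; in this class one molecule becomes another; for both reaction energies the reactant side's energy is taken off the product side's: a difference between the reactant and the product, each at its lowest located minimum. This step has an electronic reaction energy of -12.9 kcal/mol; with zero-point energy it stands at -12.5 kcal/mol: a correction of +0.4 kcal/mol. Zero-point energy is what vibrations hold even at absolute zero; as many molecules leave as entered, and what changes is how stiff the vibrations are. Over all 14,077 computed steps in which one molecule becomes another, whatever their class, none larger than 26 non-hydrogen atoms, the correction has a median of 0.0 kcal/mol, and four in five lie between -0.9 kcal/mol and +1.8 kcal/mol; where no class is known, nothing is added to the electronic reaction energy; keep a margin of 1.8 kcal/mol. Narrowed to this class (156 counted steps) the median correction is +0.8 kcal/mol and four in five fall between +0.3 kcal/mol and +1.3 kcal/mol; this step lies inside that range. The finer rule puts the reaction energy with zero-point energy of a further step of the class at its electronic reaction energy plus 0.8 kcal/mol, margin 0.5 kcal/mol, that range's farthest reach from its median; such a margin covers the correction alone and says nothing of how accurate either reaction energy is. Worked on this step, the rule by the count of molecules keeps -12.9 kcal/mol; computed: -12.5 kcal/mol; 0.4 kcal/mol apart, inside the count's margin of 1.8 kcal/mol. With the class's median instead, -12.9 kcal/mol plus 0.8 kcal/mol makes -12.1 kcal/mol, 0.4 kcal/mol away from the computed -12.5 kcal/mol, inside the class's margin of 0.5 kcal/mol; here the two rules come equally near.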